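Notes to self on the ring closure of `[CH2-][N+]#Cc1ccccc1` with `C#CC(C)=O`, starting at the reactant end, where the two molecules still have every bond as drawn.

The labelled reaction is `c1ccc([C:3]#[N+:8][CH2-:2])cc1.CC(=O)[C:1]#[CH:4]>>CC(=O)[C:1]1=[CH:4][C:3](c2ccccc2)=[N:8][CH2:2]1`. In the ylide, C2 is the methylene end with the formal negative charge, N8 carries the formal positive charge, and C3 bears the phenyl ring. In the alkyne, C1 bears the acetyl group and C4 is the terminal carbon with its hydrogen. The product `CC(=O)[C:1]1=[CH:4][C:3](c2ccccc2)=[N:8][CH2:2]1` is a five-membered ring. To get there, C3-C4 forms and C2-C1 forms. The triple bond C4-C1 drops to a double bond, and so does the triple bond C3-N8. The phenyl-bearing carbon ends up joined to the terminal alkyne carbon, and the methylene end to the carbon with the acetyl group.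

Questions to carry along the path. How far apart are the two pairs of carbons where the bond changes set in? Where does the transition state lie? How high is the barrier? Do the two new bonds change together or one after the other?

Two conventions to note down for rereading. On bond orders and charges, the bond orders are of Wiberg's kind, in the IAO basis and the charges are IAO charges. Also, the level is B3LYP-D3(BJ)/def2-SVP in the gas phase and the energies are given in electronic energy, unless something else is named; a barrier is counted from the complex of the two partners.

Start of the stretch. What to look at here is the two carbon-carbon gaps that will become ring bonds, and the energy that goes with them. In the calculation, 1% into the stretch of the path in which the bonds change, the electronic energy at B3LYP-D3(BJ)/def2-SVP in the gas phase stands at 3.3 kcal/mol above the complex of the two partners; C3-C4 is 2.68 Å long (bond order 0.09), C2-C1 is 3.08 Å long (0.04).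

Next thing to find is the top of the profile. On the computed path, the transition state lies at 24% of the stretch of the path in which the bonds change. As for its character, judged by how far the bond changes have come, the transition state is early. The climb comes out as a 4.4 kcal/mol barrier in electronic energy above the complex of the two partners at B3LYP-D3(BJ)/def2-SVP in the gas phase. A single point on the same geometry gives a 6.6 kcal/mol barrier in electronic energy above the complex of the two partners at ωB97M-V/def2-TZVP//B3LYP-D3(BJ)/def2-SVP in the gas phase.

Past the top, the same two gaps are worth a second look, again with the bond orders beside the lengths and with the energy relative to the complex. Further on, 49% into the stretch of the path in which the bonds change, the electronic energy at B3LYP-D3(BJ)/def2-SVP in the gas phase stands at 2.8 kcal/mol below the complex of the two partners; C3-C4 is 1.96 Å long (bond order 0.61), C2-C1 is 2.50 Å long (0.31).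

That leaves the question of sequence. Is there any pause between the two closures? By the computed bond orders, along the path the bonds change in one stage. For each new bond I also want the place where its change reaches the midpoint. For the bond at the phenyl-bearing carbon, C3-C4 is half changed at 46% of the stretch of the path in which the bonds change. For the bond at the methylene end, C2-C1 is half changed at 66% of that stretch. On the order of the two, along the path C2-C1 lags behind C3-C4.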